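Let us start at the reactant end of the path and put the whole step on the board, with its labels: `CC[B:4](CC)[CH2:5][C:7](C(C)C)=[O:2]>>CC[B:4](CC)[O:2][C:7](C(C)C)=[CH2:5]`. On the left, B4 carries two ethyl groups and a third bond, to C5. C5 is a methylene carbon, and it is joined to C7. C7 is a carbonyl carbon: it bears an isopropyl group and a double bond to O2. So the four labelled atoms form a chain, B4, C5, C7, O2, with B4 at one end and O2 at the other.

As drawn, from left to right, this step is a 1,3-shift of boron from carbon to oxygen in an alpha-boryl ketone.

Now we take our time over the right-hand side. B4 keeps its two ethyl groups, and its third bond goes to O2. C5 is now a terminal methylene, double bonded to C7, and C7 keeps the isopropyl group and has a single bond to O2. Let us read the changes off the two drawings. B4-O2 forms. B4-C5 breaks. C5-C7 rises to a double bond. C7-O2 drops to a single bond. Boron has three bonds on both sides of the arrow, and both drawings are neutral. The ethyl groups and the isopropyl group stand unchanged in both drawings.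

What we want from the calculation is the path from the left-hand drawing to the right-hand one. We fix our conventions on the board. Unless something else is named, barriers are counted from the minimum at the reactant end of the path and given in electronic energy, in the gas phase, at B3LYP-D3(BJ)/def2-SVP. Bond orders are Wiberg bond orders in the IAO basis.

Now we walk along the path from the left-hand drawing toward the right-hand one. The path has a single stage. Where does the transition state lie? The transition state comes at 46% of the stretch of the path in which the bonds change. At B4 we read its bonds to O2 and C5: the point at 46% of the stretch of the path in which the bonds change has an electronic energy at B3LYP-D3(BJ)/def2-SVP in the gas phase of 9.0 kcal/mol above the minimum at the reactant end of the path, with 1.55 Å for B4-O2 (bond order 0.74), 1.93 Å for B4-C5 (0.51).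

How high is the transition state? The calculation gives a barrier of 9.0 kcal/mol at B3LYP-D3(BJ)/def2-SVP in the gas phase, in electronic energy, above the minimum at the reactant end of the path. Beside it stands a barrier of 7.6 kcal/mol at ωB97M-V/def2-TZVP//B3LYP-D3(BJ)/def2-SVP in the gas phase, in electronic energy, above the minimum at the reactant end of the path.

Is this transition state early or late? Early or late is judged here by the bond orders: on average the two forming and breaking bonds have come 54% of their way at the transition state (early under 40%, late over 60%), which makes it central; the place on the way, in per cent of the stretch, is a second measure.

Then we look again at B4-O2 and B4-C5: the point at 100% of the stretch of the path in which the bonds change has an electronic energy at B3LYP-D3(BJ)/def2-SVP in the gas phase of 8.5 kcal/mol below the minimum at the reactant end of the path, with 1.39 Å for B4-O2 (bond order 1.08), 2.86 Å for B4-C5 (0.02).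

The path goes on beyond the point at 100% of that stretch: the energy there is still 8.6 kcal/mol above the minimum at the product end of the path. The step has a -17.1 kcal/mol reaction energy at B3LYP-D3(BJ)/def2-SVP in the gas phase, in electronic energy, between the minima at the two ends of the path.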